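`C[Si](C)(C)[CH:5]=[N+:8]=[N-:1].C[C:6]#[C:7]C(F)F`

I look at the groups first. C5 carries a trimethylsilyl group and one hydrogen, and it is bonded to N8, which is bonded to the terminal N1. On the other partner, C6 carries a methyl group and C7 carries a difluoromethyl group. I write the step down: `C[Si](C)(C)[CH:5]=[N+:8]=[N-:1].C[C:6]#[C:7]C(F)F>>C[Si](C)(C)[C@H:5]1[N:8]=[N:1][C:6](C)=[C:7]1C(F)F`. The step drawn here, read from left to right, is a 1,3-dipolar cycloaddition of a diazo compound to an alkyne. Two bonds must form: C5-C7 and N1-C6. The new ring holds five atoms: C5, N8, N1, C6 and C7. C5-N8 drops to a single bond. The triple bond C7-C6 becomes a double bond.

How high is the climb, and how far down does the step go? I begin with the forecaster's reading of the structures. The forecaster reasoned that silicon would hold the charge on C5 only weakly. It reasoned that the dipole would stay reactive. The forecaster thought the difluoromethyl group would lower the empty orbital of the alkyne. It argued that the stiff triple bond would make the approach costlier than with an activated alkene. The forecaster assumed that a substituent on each alkyne carbon would add to that cost. For the other end of the path, the forecaster argued that two strong sigma bonds would replace two pi bonds. It expected a downhill step, though it thought the tetrahedral C5 would cost the ring some stabilisation.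

Now I need energies. Here the level is ωB97M-V/def2-TZVP//B3LYP-D3(BJ)/def2-SVP in the gas phase, energies are told in electronic energy and a barrier is measured from the complex of the two partners, save where something else is named. The calculation finds a barrier of 19.0 kcal/mol in electronic energy above the complex of the two partners at ωB97M-V/def2-TZVP//B3LYP-D3(BJ)/def2-SVP in the gas phase. The blind forecast of 20.0 kcal/mol for the barrier in electronic energy above the complex of the two partners at ωB97M-V/def2-TZVP//B3LYP-D3(BJ)/def2-SVP in the gas phase turned out 1.0 kcal/mol too high, which counts as a hit.

I hold the geometries fixed and change only the method. On the geometries optimised at B3LYP-D3(BJ)/def2-SVP, the saddle point's and those of the minima on both sides, the barrier in electronic energy above the complex of the two partners in the gas phase comes to 16.8 kcal/mol at B3LYP-D3(BJ)/def2-SVP, 15.7 kcal/mol at PBE0-D3(BJ)/def2-SVP, 17.0 kcal/mol at PBE0-D3(BJ)/def2-TZVP, 21.5 kcal/mol at ωB97X-D/def2-TZVP and 19.0 kcal/mol at ωB97M-V/def2-TZVP. I set each of these beside the level of the geometries, one at a time. I take the functional that appears with two basis sets. Set against B3LYP-D3(BJ)/def2-SVP, PBE0-D3(BJ)/def2-SVP//B3LYP-D3(BJ)/def2-SVP lowers the barrier, counted from the complex of the two partners, by 1.1 kcal/mol; both barriers are in electronic energy in the gas phase. Its second basis set comes next. Set against B3LYP-D3(BJ)/def2-SVP, PBE0-D3(BJ)/def2-TZVP//B3LYP-D3(BJ)/def2-SVP moves the barrier, counted from the complex of the two partners, by 0.2 kcal/mol: the two values count as about the same; both barriers are in electronic energy in the gas phase. One comparison remains. Set against B3LYP-D3(BJ)/def2-SVP, ωB97X-D/def2-TZVP//B3LYP-D3(BJ)/def2-SVP raises the barrier, counted from the complex of the two partners, by 4.7 kcal/mol; both barriers are in electronic energy in the gas phase.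

I add the continuum media last, one solvent at a time. Going from the gas phase to a conductor-like polarizable continuum model of acetonitrile at B3LYP-D3(BJ)/def2-SVP, in electronic energy, moves the barrier, counted from the complex of the two partners, by 0.5 kcal/mol: the two values count as about the same. I keep that solvent and switch the model. Going from the gas phase to the SMD (solvation model based on density) continuum model of acetonitrile at B3LYP-D3(BJ)/def2-SVP, in electronic energy, moves the barrier, counted from the complex of the two partners, by 0.3 kcal/mol: the two values count as about the same. Then I go to the other solvent. Going from the gas phase to a conductor-like polarizable continuum model of toluene at B3LYP-D3(BJ)/def2-SVP, in electronic energy, moves the barrier, counted from the complex of the two partners, by 0.3 kcal/mol: the two values count as about the same. I switch the model once more. Going from the gas phase to the SMD (solvation model based on density) continuum model of toluene at B3LYP-D3(BJ)/def2-SVP, in electronic energy, moves the barrier, counted from the complex of the two partners, by 0.1 kcal/mol: the two values count as about the same.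

That leaves the ring at the end of the path. The first figure is a reaction energy that comes to -50.8 kcal/mol in electronic energy between the minima at the two ends of the path at B3LYP-D3(BJ)/def2-SVP in the gas phase. The second figure is a reaction energy that comes to -55.0 kcal/mol in electronic energy between the minima at the two ends of the path at ωB97M-V/def2-TZVP//B3LYP-D3(BJ)/def2-SVP in the gas phase. The blind forecast of -42.0 kcal/mol for the reaction energy in electronic energy between the minima at the two ends of the path at ωB97M-V/def2-TZVP//B3LYP-D3(BJ)/def2-SVP in the gas phase turned out 13.0 kcal/mol too high.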